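In `C1=NC[CH2:5][O:6]1>>C1=NC[C-:5]=[O+:6]1.[H][H]`, the bond H5a-H5b has to be made, and the bonds C5-H5a and C5-H5b have to be broken. By its class are meant the steps of two public data sets, computed anew, that share its pattern of bonds formed, broken and changed in order between the same elements. The reactant `C1=NC[CH2:5][O:6]1` is an oxazoline, a five-membered ring built from three carbon atoms, one nitrogen atom and one oxygen atom. The ring holds one carbon-nitrogen double bond, between the ring nitrogen and an unlabelled carbon that bears one hydrogen and is joined to O6. On its other side the nitrogen is joined to an unlabelled methylene carbon, and that carbon is joined to C5. C5 is a second methylene carbon: it bears H5b and H5a, and its two remaining bonds run to the neighbouring methylene carbon and to O6. O6 carries two single bonds, to C5 and to the unlabelled carbon of the double bond, and bears no charge. The two reacting hydrogens therefore sit on one and the same carbon atom. At the saddle point C5, H5b and H5a form a three-membered ring, and C5-O6 lies outside that ring. H5a-H5b forms, and H5b and H5a end as a molecule of dihydrogen, `[H][H]`. In the other product, `C1=NC[C-:5]=[O+:6]1`, C5-O6 rises to a double bond. C5 now bears no hydrogen and a formal negative charge, and O6 bears a formal positive charge. The five-membered ring remains as drawn, with its carbon-nitrogen double bond in place. The geometries come from B3LYP-D3(BJ)/def2-SVP; the barriers, electronic energies in the gas phase, count from the minimum at the reactant end of the path. The barrier of this step: 95.1 kcal/mol at M06-2X/def2-TZVP; 92.5 kcal/mol at ωB97M-V/def2-TZVP; the move, -2.6 kcal/mol. Among the 75 steps of its class computed alike the median move is -2.8 kcal/mol; between -3.0 kcal/mol and -2.5 kcal/mol lie eight of ten: this step lies inside that span. Add the class's median to a barrier at M06-2X/def2-TZVP: in eight of ten or more of these steps the sum lay within 0.3 kcal/mol of the barrier at ωB97M-V/def2-TZVP; on a next step of the class allow for as much. On this step itself 95.1 kcal/mol with the median added gives 92.3 kcal/mol, 0.2 kcal/mol from the 92.5 kcal/mol at ωB97M-V/def2-TZVP: within that allowance; without the median added the miss is 2.6 kcal/mol; this step is itself among the 75 steps counted.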